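`Brc1ccc(/[CH:4]=[CH:2]/[CH2:3][B:9]2OCCO2)cc1>>Brc1ccc([C@H:4]([CH:2]=[CH2:3])[B:9]2OCCO2)cc1`

`Fc1ccccc1/[CH:4]=[CH:2]/[CH2:3][B:9]1OCCO1>>Fc1ccccc1[C@@H:4]([CH:2]=[CH2:3])[B:9]1OCCO1`

Taken from left to right as drawn, the one reaction is a 1,3-borotropic shift of an allylboron compound and so is the other.

Single change between the two: the aryl group on C4, a bromine-bearing ring in the 4-bromophenyl member and a fluorine-bearing ring in the 2-fluorophenyl member. Bromine stands on the ring carbon opposite the one bonded to C4; fluorine stands on the ring carbon right next to that one.

Left-hand side, either member: C4 carries the aryl ring and is double-bonded to C2. C2 is joined to the methylene carbon C3, and C3 holds B9, the boron atom of a five-membered ring with two oxygens.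

Right-hand side, either member: C4 is a stereocentre with four different groups on it, namely hydrogen, the aryl ring, the boron ring and a vinyl group that ends in C3.

Bonds, once for both members: B9-C4 forms and B9-C3 breaks. C3-C2 rises to a double bond, and C2-C4 drops to a single bond.

Where the changed group sits: directly on C4, an atom whose bonds change, on both sides. On the left that makes it a substituent of an alkene carbon, two bonds away from the boron-bearing C3. On the right it shares C4 with B9. The halogen itself lies out on the ring, away from all the atoms whose bonds change.

Reaction energies are ranked with their signs, the more negative being the lower, and not ranked at 1.0 kcal/mol or less apart; the same structures, those optimised in the gas phase, are used in both media; right-hand side less left-hand side, taken between the reactant and the product, each at its lowest located minimum: that is either member's reaction energy; the reaction energies compared are electronic ones, from the single level B3LYP-D3(BJ)/def2-SVP.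

The 4-bromophenyl member's reaction energy in the gas phase amounts to 6.1 kcal/mol, the 2-fluorophenyl member's to 4.3 kcal/mol, so that the 2-fluorophenyl member lies 1.8 kcal/mol lower.

The reaction energies in a conductor-like polarizable continuum model of acetonitrile are 6.4 kcal/mol (the 4-bromophenyl member) and 4.6 kcal/mol (the 2-fluorophenyl member): the 2-fluorophenyl member is lower in reaction energy by 1.8 kcal/mol.

Subtracting the 4-bromophenyl member's reaction energy from the 2-fluorophenyl member's gives the energy of a formal exchange: the 2-fluorophenyl member's reaction forwards, the 4-bromophenyl member's backwards.

Putting the conductor-like model of acetonitrile in place of the gas phase shifts the 4-bromophenyl member's reaction energy by +0.3 kcal/mol and the 2-fluorophenyl member's by +0.3 kcal/mol: the difference stays at -1.8 kcal/mol, the same to the tenth.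

In this class, where 88 pairs of 89 reactions are counted, a reaction energy shifts by 0.3 kcal/mol in the median, a difference by 0.4 kcal/mol (sizes only); eight in ten differences change by 0.7 kcal/mol at most; a lower member is named in the gas phase in 69 pairs; in the conductor-like model of acetonitrile that member stays lower in 68, gives way in none, and the call is too close in 1; that count includes this pair.

If the pair is a new one of this class, carry the difference in the gas phase over unchanged; eight times out of ten the difference in the conductor-like model of acetonitrile lies within 0.7 kcal/mol of that; of the 69 ranked pairs the ranking survives in 68; in this class one reaction energy alone shifts no more than a difference changes: 0.3 kcal/mol against 0.4 kcal/mol in the median; what is measured is the change of medium, not the error of the continuum model.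

The rule holds exactly here: the difference is the same to the tenth at both settings; the 2-fluorophenyl member stays the lower member, in the gas phase and in the conductor-like model of acetonitrile.

How often such an estimate holds was counted on some computed cases of the class; for further cases it may hold less often.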